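`O=[N+]([O-])/[CH:5]=[CH:4]/[CH:6]=[CH2:8].CCC(=O)/[CH:7]=[CH:9]/C`

The ring of reacting atoms at the saddle point consists of six atoms, C5, C4, C6, C8, C7 and C9, in the step `O=[N+]([O-])/[CH:5]=[CH:4]/[CH:6]=[CH2:8].CCC(=O)/[CH:7]=[CH:9]/C>>CCC(=O)[C@H:7]1[CH2:8][CH:6]=[CH:4][C@H:5]([N+](=O)[O-])[C@@H:9]1C`. As drawn, from left to right, this step is a Diels-Alder reaction. Four of these atoms belong to the chain of `[CH2:8]=[CH:6]/[CH:4]=[CH:5]/[N+](=O)[O-]`, where C5 bears the nitro group, C8 is a methylene end, and the drawn double bonds are C5-C4 and C6-C8. The other two, C7 and C9, are the double-bond carbons of `C/[CH:9]=[CH:7]/C(=O)CC`; C7 bears the propanoyl group and C9 a methyl group. Two bonds form, C8-C7 and C5-C9. The product is `CCC(=O)[C@H:7]1[CH2:8][CH:6]=[CH:4][C@H:5]([N+](=O)[O-])[C@@H:9]1C`. C6-C4 rises to a double bond, and C8-C6, C4-C5 and C7-C9 each drop to a single bond. In the product, the nitro group stands on C5, the propanoyl group on C7 and the methyl group on C9. The saddle point is exo, with propanoyl as the reference group, and has the propanoyl carbonyl group s-cis to the reacting C7-C9 double bond.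

The saddle point and the minima on both sides were optimised at B3LYP-D3(BJ)/def2-SVP; every other level named below is a single point on those geometries. How high is the barrier at each level? What does each change of level do to it, and what reaction energy does each level give? Here the level is B3LYP-D3(BJ)/def2-SVP in the gas phase, energies are told in electronic energy and a barrier is measured from the separated molecules, save where something else is named.

The shifts come first. With the basis set as the one change, in electronic energy in the gas phase, the change from B3LYP-D3(BJ)/def2-SVP to B3LYP-D3(BJ)/def2-TZVP//B3LYP-D3(BJ)/def2-SVP raises the barrier, counted from the separated molecules, by 5.0 kcal/mol. For a different functional with a different basis set, in electronic energy in the gas phase, the change from B3LYP-D3(BJ)/def2-SVP to M06-2X/6-311+G(d,p)//B3LYP-D3(BJ)/def2-SVP raises the barrier, counted from the separated molecules, by 3.6 kcal/mol. For a different functional on the basis set of the geometry's own level, in electronic energy in the gas phase, the change from B3LYP-D3(BJ)/def2-SVP to PBE0-D3(BJ)/def2-SVP//B3LYP-D3(BJ)/def2-SVP lowers the barrier, counted from the separated molecules, by 1.7 kcal/mol. For the last of these levels, again with functional and basis set both changed, in electronic energy in the gas phase, the change from B3LYP-D3(BJ)/def2-SVP to ωB97X-D/def2-TZVP//B3LYP-D3(BJ)/def2-SVP raises the barrier, counted from the separated molecules, by 8.6 kcal/mol.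

The barriers themselves come next, in the same order of levels. With the saddle point and the minima on both sides kept as optimised at B3LYP-D3(BJ)/def2-SVP, the barrier in electronic energy above the separated molecules in the gas phase comes to 9.5 kcal/mol at B3LYP-D3(BJ)/def2-SVP, 14.5 kcal/mol at B3LYP-D3(BJ)/def2-TZVP, 13.1 kcal/mol at M06-2X/6-311+G(d,p), 7.8 kcal/mol at PBE0-D3(BJ)/def2-SVP and 18.1 kcal/mol at ωB97X-D/def2-TZVP.

The reaction energies remain. The level of the geometry yields a -43.3 kcal/mol reaction energy in electronic energy between the separate, relaxed molecules of the two sides at B3LYP-D3(BJ)/def2-SVP in the gas phase. Next in the same order of levels comes a -35.0 kcal/mol reaction energy in electronic energy between the separate, relaxed molecules of the two sides at B3LYP-D3(BJ)/def2-TZVP//B3LYP-D3(BJ)/def2-SVP in the gas phase. Then come a -46.9 kcal/mol reaction energy in electronic energy between the separate, relaxed molecules of the two sides at M06-2X/6-311+G(d,p)//B3LYP-D3(BJ)/def2-SVP in the gas phase and a -53.0 kcal/mol reaction energy in electronic energy between the separate, relaxed molecules of the two sides at PBE0-D3(BJ)/def2-SVP//B3LYP-D3(BJ)/def2-SVP in the gas phase. The series closes with a -44.2 kcal/mol reaction energy in electronic energy between the separate, relaxed molecules of the two sides at ωB97X-D/def2-TZVP//B3LYP-D3(BJ)/def2-SVP in the gas phase.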